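The piperidine ring is the part that moves, and it is where your question, what it takes for this ring to fold, finds its answer. Here is the whole molecule: `O=S(N1CCN(CC1)c1ccc(cn1)O[CH2:7][CH:5]1[CH2:2][CH2:1][N:3]([CH2:4][CH2:8]1)[C:6](=[O:9])C(F)F)(CCC)=O`. Walk round the ring along C2-C1-N3-C4-C8-C5, and then from C5 back to C2; N3 and C5 face each other across it, with C1 and C4 flanking N3, and C2 and C8 flanking C5. No bond forms or breaks: this is a piperidine ring moving out of its chair. On C5 hangs C7, a methylene carbon whose oxygen leads to a pyridine ring, and that ring carries a piperazine ending in a propyl sulfonyl group. On N3 sits C6, a carbonyl carbon double-bonded to O9 and bonded to a difluoromethyl group. The neural network potential OrbMol v2 provided both energies and geometries. The drawing leaves several things open. Which way does C7 point from C5 at the start? What shape does the ring reach at the end of the path? How deep is the pucker at each point along the way? What tilt does the group on N3 take about N3-C6 as the ring passes the top? How high is that top, and where does the path finish? Take the shapes in turn. The chair is the one in which C7 on C5 is equatorial. A chair stands at the start and a twist-boat at the end. The ring's puckering amplitude goes from 0.55 Å in the chair to 0.59 Å in the transition state and to 0.76 Å in the twist-boat. The tilt about N3-C6, counted from flat, measures about 0° at the saddle. The potential was fitted to ωB97M-V with def2-TZVPD. Now follow the ring along its path, from the starting form to the end. The zero is the starting form, in gas-phase electronic energy, where nothing else is named. The ring makes a climb of 9.8 kcal/mol in electronic energy to the saddle point. The path was traced from one initial conformer. Beside that figure stands 9.4 kcal/mol as the free energy of activation at 298 K (low modes treated after Grimme). The end lies 6.8 kcal/mol above the start in electronic energy. In free energy at 298 K the end lies at 5.4 kcal/mol against the start. The twist-boat then faces a barrier of 3.0 kcal/mol in electronic energy for the way back. Other ways out of this chair, and the other chair, were not computed.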